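How high is the barrier on each way this brominated diene can add across this imine, and which bonds form on each way?

Start with the two molecules as drawn. The diene `Br[C:2]([CH:5]=[CH2:4])=[CH2:8]` carries its bromine on C2. C2 is double-bonded to C8 and singly bonded to C5, and C5 is double-bonded to C4. So C8 is the methylene end next to the bromine-bearing carbon, and C4 is the methylene end on the far side of C5. The imine `CCC/[CH:6]=[N:1]/C` has a propyl group on C6 and a methyl group on N1.

Two bonds must form, and the diene offers two ends for them. The meta pairing forms C8-C6 and C4-N1, and the para pairing forms C4-C6 and C8-N1. On every path, C6-N1 drops to a single bond and C2-C5 rises to a double bond, while C2-C8 and C4-C5 each drop to a single bond. Each pairing comes in two shapes, exo and endo, named by the propyl group, and at each transition state the reacting atoms form a ring of six atoms. The exo meta path leads to `CCC[C@H]1CC(Br)=CCN1C`, the exo para path to `CCC[C@H]1CC=C(Br)CN1C`, the endo para path to `CCC[C@@H]1CC=C(Br)CN1C` and the endo meta path to `CCC[C@@H]1CC(Br)=CCN1C`. Within each pairing the exo and endo products are drawn as mirror images, but the hand drawn is arbitrary, as each path gives both enantiomers.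

From the structures one would start with C6 as the electrophilic site and the diene as the nucleophile. The forecaster reasoned that lone-pair donation from the bromine would raise the coefficient at C8 and make that end the most nucleophilic. It reasoned that a carbon-carbon bond forming ahead of the carbon-nitrogen bond would leave positive character that the bromine on C2 could stabilize. The forecaster argued that both effects would favour the meta pairing, and that the meta paths would lie below the para paths. The forecaster thought that the propyl group would cost more than the methyl on N1, and that exo would lie below endo within each pairing. It expected the gap between the pairings to be larger than the gap between the shapes.

Energies are given in electronic energy at ωB97M-V/def2-TZVP//B3LYP-D3(BJ)/def2-SVP in the gas phase and a barrier is counted from the separated molecules, unless something else is named. On the sequence of the four paths, the blind forecast that the barriers would rise in the order the exo meta path, the endo meta path, the exo para path and the endo para path does not hold: in rising order of the barrier in electronic energy above the separated molecules at ωB97M-V/def2-TZVP//B3LYP-D3(BJ)/def2-SVP in the gas phase: the exo meta path, 22.1 kcal/mol, and the exo para path, 23.0 kcal/mol, about the same; the endo meta path, 24.7 kcal/mol; the endo para path, 26.0 kcal/mol.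

Stay with the two exo paths. The barrier in electronic energy above the separated molecules at ωB97M-V/def2-TZVP//B3LYP-D3(BJ)/def2-SVP in the gas phase of the exo para path and that of the exo meta path lie 0.9 kcal/mol apart, which counts as about the same. For this pair, the exo meta path and the exo para path lie too close to name a winner. Within the meta pairing, the barrier in electronic energy above the separated molecules at ωB97M-V/def2-TZVP//B3LYP-D3(BJ)/def2-SVP in the gas phase of the exo meta path lies 2.6 kcal/mol below that of the endo meta path. The series as a whole has a range of 3.9 kcal/mol between the lowest and the highest value of the barrier in electronic energy above the separated molecules at ωB97M-V/def2-TZVP//B3LYP-D3(BJ)/def2-SVP in the gas phase in the series.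

Now the reaction energies. In rising order of the reaction energy in electronic energy between the separate, relaxed molecules of the two sides at ωB97M-V/def2-TZVP//B3LYP-D3(BJ)/def2-SVP in the gas phase: the endo para path, -34.6 kcal/mol, and the exo para path, -34.6 kcal/mol, and the endo meta path, -34.4 kcal/mol, and the exo meta path, -34.4 kcal/mol, about the same.

Next come the transition states. By bond order is meant the Wiberg bond order in the IAO basis, at B3LYP-D3(BJ)/def2-SVP. How far has each new bond come there?

Take the exo meta path. C8-C6 has made 24% of its change in bond order at the transition state of the exo meta path, and C4-N1 has made 49% of its change in bond order. At the transition state of the exo meta path, C8-C6 is less advanced than C4-N1, and the transition state of the exo meta path is early.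

The exo para path has the other pair of bonds. C4-C6 has made 22% of its change in bond order at the transition state of the exo para path, and C8-N1 has made 50% of its change in bond order. At the transition state of the exo para path, C4-C6 is less advanced than C8-N1, and the transition state of the exo para path is early.

Turn to the endo shape, with the meta pairing. C8-C6 has made 36% of its change in bond order at the transition state of the endo meta path, and C4-N1 has made 44% of its change in bond order. Here the transition state of the endo meta path is early.

The endo para path remains. C4-C6 has made 36% of its change in bond order at the transition state of the endo para path, and C8-N1 has made 45% of its change in bond order. For this one, the transition state of the endo para path is central. By bond order the carbon-nitrogen bond is ahead on every path, so the forecaster's guess that the carbon-carbon bond would lead does not hold.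

Set the four paths side by side: in rising order of the synchronicity at the transition state: the exo para path, 0.62, and the exo meta path, 0.66, about the same; the endo para path, 0.88, and the endo meta path, 0.90, about the same.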